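Start with the groups next to the metal, as this step draws them: `C[C:1](C[C@@H]1CC(=O)N(c2ccccc2)C1=O)=[O:4].[RuH:3]<-1<-2<-3<-4<-5<-6(<-[cH]7[c]6([cH]5[cH]2[c]4(C(C)C)[cH]37)C)[O]CC[NH:6]1C>>C[C@@H:1](C[C@@H]1CC(=O)N(c2ccccc2)C1=O)[OH:4].[Ru:3]<-1<-2<-3<-4<-56(<-[c]7(C)[cH]1[cH]2[c]3(C(C)C)[cH]5[cH]74)[N:6](C)CC[O]6`. The ligands of Ru3 at the start include cymene and an amino alkoxide. The chelate holds Ru3 through its oxygen and through N6, and N6 also carries a methyl group and H6. Ru3 itself carries H3 as a hydride. The partner is a methyl ketone, with C1 double-bonded to O4, and a methylene group links C1 to a succinimide ring that has a phenyl group on its nitrogen. What happens here is a transfer of two hydrogens, one from ruthenium and one from nitrogen, to a carbonyl group. By the drawing, C1-H3 and O4-H6 form, and Ru3-H3 and N6-H6 break. C1 turns into a new stereocentre of the alcohol, beside the one already on the ring. Behind both energies and geometries stands the neural network potential OrbMol v2.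

The drawing leaves several things open. Do the partners stay as one unit at both ends? How far has each hydrogen travelled at the top of the path? Does H3 leave first, with H6 following in a separate stage? And what does the climb cost?

At the start and at the end the two drawn molecules lie together as one complex. No bond lengths are given for the start and the end, as too few were checked. C1-H3 is 1.20 Å in the transition structure, and at the transition state Ru3-H3 is 1.91 Å. At the transition state O4-H6 is 1.33 Å, and at the transition state N6-H6 is 1.18 Å. The hydride still bridges metal and carbon at the transition state, nearer to carbon, while the proton is on the move. O4-C1 is 1.34 Å in the transition state, and at the saddle point Ru3-N6 reads 2.11 Å. The angle Ru3-H3-C1 is 151° at the saddle, and the angle N6-H6-O4 measures 170° in the transition state. The path runs through to the alcohol, and it is less sure that no ion pair, with the hydride alone moved, lies on the way behind a saddle point of its own.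

OrbMol v2 imitates ωB97M-V/def2-TZVPD; a small network taught at that level on similar steps corrected the electronic energies. Zero-point energy is not part of the electronic energies, and a hydrogen moves in this step. The zero is the starting minimum, with gas-phase electronic energy. The forward step meets a 15.2 kcal/mol barrier. The start is one located arrangement of the partners, in one conformer, which need not be the lowest. Counted from the start, the final form is 1.8 kcal/mol higher, and the alcohol complex faces a return barrier of 13.4 kcal/mol. Just this step of the cycle was calculated.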